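Reactant end of the path, nothing changed yet: two separate molecules, every drawn bond intact. The reaction as drawn is `C[c:9]1[n:11][n:8][cH:2][n:10][n:6]1.O=C[CH:1]=[CH2:7]>>C[C@:9]12[N:11]=[N:8][C@H:2]([N:10]=[N:6]1)[CH2:7][C@H:1]2C=O`. As drawn, from left to right, this step is a Diels-Alder reaction of an azine with an alkene.

The azine is `C[c:9]1[n:11][n:8][cH:2][n:10][n:6]1`, a six-membered ring of four nitrogens and two carbons. Reading the labels round the ring gives C9, N11, N8, C2, N10, N6 and back to C9. The two ring carbons are therefore separated by a pair of nitrogens on each side: N11 and N8 on one, N6 and N10 on the other. C9 carries a methyl group and is flanked by N6 and N11. C2 carries a hydrogen and is flanked by N8 and N10. The alkene is `[CH2:7]=[CH:1]C=O`. C7 is its methylene end, with two hydrogens. C1 carries one hydrogen and a formyl group, so the carbonyl sits right next to the reacting carbon.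

Two bonds form: C9-C1 and C2-C7. None is drawn as breaking. The methyl-bearing ring carbon ends up joined to the formyl-bearing alkene carbon, and the hydrogen-bearing ring carbon to the methylene end. The product is `C[C@:9]12[N:6]=[N:10][C@H:2]([CH2:7][C@H:1]1C=O)[N:8]=[N:11]2`, in which C9 and C2 are bridgeheads linked by three two-atom bridges: N11-N8, N6-N10 and C1-C7.

Inside those bridges, C1-C7 drops to a single bond. N6-N10 rises to a double bond, and so does N11-N8. C9-N6, C9-N11, C2-N10 and C2-N8 each drop to a single bond.

Checking the final substituents: C9 holds the methyl group, N6, N11 and C1, with no hydrogen. C2 holds its hydrogen, N8, N10 and C7. C1 holds its hydrogen, the formyl group, C7 and C9. C7 holds two hydrogens, C1 and C2. The formyl and methyl groups are drawn unchanged from end to end.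

At the saddle point the shape is s-trans: the carbonyl oxygen lies on the side of its bond to C1 away from the double bond C1-C7.

Now the questions for the path: how far have C9-C1 and C2-C7 come at the saddle point, and where does this step stand among steps of its kind?

Counted from the complex of the two partners, the energies are electronic, at B3LYP-D3(BJ)/def2-SVP in the gas phase; how far a bond has come is measured by the share made of its change in Wiberg bond order from end to end of the path. This step's barrier is 16.9 kcal/mol and its reaction energy -10.6 kcal/mol. The saddle point in numbers: C9-C1 2.26 Å (bond order 0.30) and C2-C7 2.01 Å (bond order 0.45). There the two forming bonds have come 40% of their way on the mean; in its class, 422 steps computed alike, the median is 42% and eight of ten lie between 39% and 45%: this step lies at the lower edge of that span, within a point of its end. Halved at the median of their reaction energies, -5.7 kcal/mol, these steps show a median of 41% at the saddle points of the more downhill half and of 44% in the other half: in this class the bonds have come less far at the saddle points of the more downhill steps; this step is of the more downhill half. Its class beside two others computed alike, in the order of their median reaction energies; each gives that median and the median of how far the bonds have come at the saddle points: 78 steps of the kind a Diels-Alder reaction with an alkyne as the dienophile: -54.9 kcal/mol, 29%; 195 steps of the kind a rearrangement of an isocyanide to a nitrile: -19.3 kcal/mol, 61%; this step's own class, 422 steps: -5.7 kcal/mol, 42%. Eight of ten or more of the steps of this step's class keep within 3 points of its median; allow for as much on a next step of the class; less far the more downhill that next step is. For steps of this kind the more reliable ωB97M-V/def2-TZVP puts the reaction energy about 6 kcal/mol lower than B3LYP-D3(BJ)/def2-SVP does, which would make it about -17 kcal/mol for this step. At ωB97M-V/def2-TZVP the median reaction energy for this step's class would be about -12 kcal/mol in place of -5.7 kcal/mol.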